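Let us begin with what is on the board: `COc1ccccc1[C@@:7]1(C(F)(F)F)[CH2:6][C:2](=O)[O:5]1` and `CC(=O)OC[C@:7]1(C(F)(F)F)[CH2:6][C:2](=O)[O:5]1`. Each is a lactone with a ring of four atoms. In both, C7 bears a trifluoromethyl group and is bonded to O5 and to the methylene carbon C6, while C2 is the carbonyl carbon of the ring. The one change also sits on C7: a 2-methoxyphenyl ring in one member, an acetoxymethyl chain in the other. That places it directly on an atom that loses a bond. For the 2-methoxyphenyl member we draw the step as `COc1ccccc1[C@@:7]1(C(F)(F)F)[CH2:6][C:2](=O)[O:5]1>>COc1ccccc1[C:7](C(F)(F)F)=[O:5].O=[C:2]=[CH2:6]`. C6-C7 breaks, O5-C2 breaks, C6-C2 rises to a double bond and C7-O5 rises to a double bond, and we are left with ketene and a trifluoromethyl ketone.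

What should the change do? The forecaster reasoned that C7 would turn electron-poor as C6-C7 loosened. It reasoned that the trifluoromethyl group would make this deficit costly. The aryl ring should spread the deficit through its pi system, and the methoxy group should help it do so. That ring should also conjugate with the forming carbonyl and pull the barrier down. The acetoxymethyl group was expected to withdraw electrons and to offer no relief. The forecaster concluded that the 2-methoxyphenyl member would have the lower barrier, and it guessed a clear gap between the two.

Energies are given in electronic energy at ωB97M-V/def2-TZVP//B3LYP-D3(BJ)/def2-SVP in the gas phase, unless something else is named, and a barrier is counted from the reactant at its lowest located minimum. On the order of the two members, the blind forecast that the 2-methoxyphenyl member would have the lower barrier does not hold: the barrier in electronic energy above the reactant at its lowest located minimum at ωB97M-V/def2-TZVP//B3LYP-D3(BJ)/def2-SVP in the gas phase for the 2-methoxyphenyl member, 62.8 kcal/mol, is higher than that for the acetoxymethyl member, 54.3 kcal/mol. The blind forecast of 4.0 kcal/mol for the gap by which the 2-methoxyphenyl member would lie below the other, both barriers taken in electronic energy above the reactant at its lowest located minimum at ωB97M-V/def2-TZVP//B3LYP-D3(BJ)/def2-SVP in the gas phase, came out 12.5 kcal/mol too large. Side by side, the barrier in electronic energy above the reactant at its lowest located minimum at ωB97M-V/def2-TZVP//B3LYP-D3(BJ)/def2-SVP in the gas phase of the 2-methoxyphenyl member lies 8.5 kcal/mol above that of the acetoxymethyl member. We look as well at the barriers of the geometry optimisations, where the barrier in electronic energy above the reactant at its lowest located minimum at B3LYP-D3(BJ)/def2-SVP in the gas phase for the acetoxymethyl member, 54.5 kcal/mol, and that for the 2-methoxyphenyl member, 55.1 kcal/mol, are about the same.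

Now we open the two transition states, and we need one convention: by bond order is meant the Wiberg bond order in the IAO basis, by charge the IAO charge, at B3LYP-D3(BJ)/def2-SVP. The changed group sits on C7. The next bond to ask about is C6-C7. The share of its change in bond order that C6-C7 has made at the transition state of the acetoxymethyl member, 43%, is smaller than that at the transition state of the 2-methoxyphenyl member, 69%. Across the ring stands the other breaking bond, O5-C2. The share of its change in bond order that O5-C2 has made at the transition state of the 2-methoxyphenyl member, 45%, is smaller than that at the transition state of the acetoxymethyl member, 83%. Within each member we can now set its two bonds against each other. C6-C7 is further along than O5-C2 at the transition state of the 2-methoxyphenyl member, and at the transition state of the acetoxymethyl member, C6-C7 is less advanced than O5-C2. Where on the path does each saddle point stand? The transition state of the 2-methoxyphenyl member is central, and the transition state of the acetoxymethyl member is late. And where does the step end? The reaction energy in electronic energy between the separate, relaxed molecules of the two sides at ωB97M-V/def2-TZVP//B3LYP-D3(BJ)/def2-SVP in the gas phase for the acetoxymethyl member, 36.0 kcal/mol, and that for the 2-methoxyphenyl member, 35.4 kcal/mol, are about the same.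

Next we read the charges on the reacting atoms. At C7, which carries the changed group, the charge on C7 at the transition state of the acetoxymethyl member, 0.28 e, and that at the transition state of the 2-methoxyphenyl member, 0.28 e, are about the same. At C2, the carbonyl carbon, the charge on C2 at the transition state of the acetoxymethyl member, 0.57 e, is more positive than that at the transition state of the 2-methoxyphenyl member, 0.46 e. That leaves O5, the ring oxygen: the charge on O5 at the transition state of the 2-methoxyphenyl member, -0.37 e, is more positive than that at the transition state of the acetoxymethyl member, -0.60 e. Does the charge on O5 go with the barrier in this pair?

In this pair the lower barrier in electronic energy above the reactant at its lowest located minimum at ωB97M-V/def2-TZVP//B3LYP-D3(BJ)/def2-SVP in the gas phase goes with the more negative charge on O5 at the transition state.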